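`C1C[C:9]([CH:4]=[CH2:7])=[CH:1]C1.O=C[CH:3]=[CH2:5]`

Both reactions start from the same diene, `[CH2:7]=[CH:4][C:9]1=[CH:1]CCC1`. Its vinyl end C7 is joined through C4 to the ring carbon C9, and C9 is double-bonded to the ring carbon C1. The partner is a two-carbon alkene with C3 double-bonded to C5. C5 is a bare methylene end, and C3 carries the group that varies: a formyl group in `[CH2:5]=[CH:3]C=O`, a nitro group in `C=C[N+](=O)[O-]`.

Which bonds change? C7-C3 forms and C1-C5 forms, closing a new ring. C4-C9 rises to a double bond, while C7-C4, C9-C1 and C3-C5 each drop to a single bond. The varied group therefore sits directly on an atom that gains a bond.

What should that group do to the barrier? The forecaster reasoned that the alkyl groups on the diene would make it electron-rich. It reasoned that the barrier would then depend mainly on how strongly the group on C3 pulls electron density out of the C3-C5 double bond. The forecaster judged the nitro group to be the stronger acceptor. It expected the nitro member to have the lower barrier, and it put a figure on the gap.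

Barriers are counted from the separated molecules; unless something else is named they are given in electronic energy, in the gas phase, at ωB97M-V/def2-TZVP//B3LYP-D3(BJ)/def2-SVP. The blind forecast that the nitro member would have the lower barrier holds: the barrier in electronic energy above the separated molecules at ωB97M-V/def2-TZVP//B3LYP-D3(BJ)/def2-SVP in the gas phase for the formyl member, 17.6 kcal/mol, is higher than that for the nitro member, 15.2 kcal/mol. As for the margin, the blind forecast of 3.0 kcal/mol for the gap by which the nitro member would lie below the other, both barriers taken in electronic energy above the separated molecules at ωB97M-V/def2-TZVP//B3LYP-D3(BJ)/def2-SVP in the gas phase, came out 0.6 kcal/mol too large, which counts as a hit. In the calculation, the barrier in electronic energy above the separated molecules at ωB97M-V/def2-TZVP//B3LYP-D3(BJ)/def2-SVP in the gas phase of the nitro member lies 2.4 kcal/mol below that of the formyl member.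

What do the two transition states look like? The one of the formyl member is exo and s-cis, with six reacting atoms in its ring. The one of the nitro member is exo, also with six. By bond order is meant the Wiberg bond order in the IAO basis, by charge the IAO charge, at B3LYP-D3(BJ)/def2-SVP.

The group stands on C3. The bond to ask about now is C7-C3, which ends on that atom, and its companion C1-C5 closes the ring at C5. At the transition state of the formyl member, C7-C3 is less advanced than C1-C5, and C1-C5 is further along than C7-C3 at the transition state of the nitro member.

What charge sits on the atom that carries the group? The charge on C3 at the transition state of the formyl member, -0.21 e, is more negative than that at the transition state of the nitro member, -0.13 e.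

How evenly do the bonds change? The optimised structures have a synchronicity of 0.70 at the transition state of the formyl member and a synchronicity of 0.75 at the transition state of the nitro member. Across the remaining reacting atoms, the two members are about the same in the mean share of their change in bond order that the two forming bonds have made, the charge on C7, the charge on C1 and the charge on C5, all at the transition state.

Where on the path do these saddle points lie? The transition state is early in both members.

Where does the step end? The reaction energy in electronic energy between the separate, relaxed molecules of the two sides at ωB97M-V/def2-TZVP//B3LYP-D3(BJ)/def2-SVP in the gas phase for the nitro member, -48.9 kcal/mol, is lower than that for the formyl member, -43.5 kcal/mol.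

One further pair of barriers remains: the barrier in electronic energy above the separated molecules at B3LYP-D3(BJ)/def2-SVP in the gas phase for the nitro member, 8.2 kcal/mol, is lower than that for the formyl member, 10.6 kcal/mol.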